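`n1[c:5]([Cl:2])c2c(cccc2)nc1/C=C/c1c(OC)cccc1.c1(cc[c:3](cc1)[O-:4])F`

A: The forecaster thought C5 strongly activated on seeing `n1[c:5]([Cl:2])c2c(cccc2)nc1/C=C/c1c(OC)cccc1.c1(cc[c:3](cc1)[O-:4])F>>c1cccc2c1[c:5](nc(/C=C/c1ccccc1OC)n2)[O:4][c:3]1ccc(cc1)F.[Cl-:2]`. As drawn, the step is an attack of an anion at an aromatic carbon that bears a halogen. In the drawn reactant C5 bears Cl2, and in the product it bears O4, so C5-O4 forms and C5-Cl2 breaks.

B: Which atoms did it look to around C5?

A: The forecaster reasoned that one ring nitrogen next to C5 and a second one conjugated with it could both take up the negative charge. It expected the fused benzo ring to spread that charge further.

B: And the attacking oxygen?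

A: In the gas phase the forecaster judged the phenoxide a fairly good nucleophile. It reasoned that charge spread into the phenoxide ring would temper that reactivity.

B: The leaving group?

A: The forecaster judged chloride a good leaving group and expected its departure to be easy.

B: Did that yield one transition state or several?

A: The forecaster pictured one dominant transition state. It expected O4 to be largely bonded to C5 there and C5-Cl2 to be only moderately stretched.

B: What did it count into the barrier?

A: The forecaster reasoned that the barrier would include the loss of binding between the two partners and the cost of disturbing the pyrimidine ring. It then guessed a value for the barrier, and it guessed distances for C5-O4 and C5-Cl2 at the saddle.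

B: What does the calculation rest on?

A: Behind both geometries and energies stands a neural network potential named OrbMol v2. Throughout, energies are gas-phase electronic energy, counted from the complex of both partners. The barrier counts from a single arrangement and conformer of the partners, and a lower one is not ruled out.

B: How high is the step?

A: The calculation arrives at a barrier of 1.6 kcal/mol. The blind forecast of 10.0 kcal/mol for the barrier lies 8.4 kcal/mol over the calculated value.

B: And the energy between the two sides?

A: The reaction comes out with a -28.6 kcal/mol reaction energy from one end of the path to the other, the products lying together as one complex. For the bonds, bond orders (Wiberg) and charges are those of GFN2-xTB.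

B: What do C5-O4, C5-Cl2 and C3-O4 show?

A: The computed picture has C5-O4 with a bond order of 0.30 at the transition state, C5-Cl2 with a bond order of 0.91 and C3-O4 with a bond order of 1.27.

B: Where does the charge sit?

A: The substrate has taken up electron density at the transition state, and the 4-fluorophenoxide has given up electron density at the saddle point.

B: Now the distances, with C5-O4.

A: The optimised structures have C5-O4 of length 1.35 Å at the path's product end and a C5-O4 distance of 2.00 Å in the transition structure. The guess of 1.85 Å for C5-O4 is 0.15 Å shorter than the calculated value.

B: And C5-Cl2?

A: Here the geometries give a C5-Cl2 length of 1.74 Å at the reactant end and a C5-Cl2 distance of 1.77 Å at the saddle. The guess of 1.97 Å for C5-Cl2 is 0.20 Å longer than the calculated value. The potential was built to copy ωB97M-V in def2-TZVPD. To match DFT on similar steps, the energy of the saddle point was lowered by three tenths of a kcal/mol.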